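`C[N:5]=[N+:3]=[N-:7].c1cc(C[C:8]#[CH:4])co1`

The ring in which the bonds change holds five atoms at the saddle point, N5, N3, N7, C8 and C4, in the reaction `C[N:5]=[N+:3]=[N-:7].c1cc(C[C:8]#[CH:4])co1>>C[n:5]1[n:3][n:7][c:8](Cc2ccoc2)[cH:4]1`. As drawn, from left to right, this step is a 1,3-dipolar cycloaddition of an azide to an alkyne. The azide carries a methyl group on N5, with N3 in the centre of the chain and N7 at its free end. The alkyne ends in C4, which bears a hydrogen atom, and its other carbon, C8, carries a methylene group joined to a furan ring. Two new bonds appear in the product: N5-C4 and N7-C8. The saddle point and the minima on both sides were optimised at B3LYP-D3(BJ)/def2-SVP, and every other level named here is a single point on those structures. How high is the barrier at the level of the geometry, and what is the reaction energy? What do the other levels give for each of these two numbers, and how far does each barrier lie from the reference?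

The level is B3LYP-D3(BJ)/def2-SVP in the gas phase, the energies are given in electronic energy and a barrier is counted from the separated molecules, unless something else is named. The calculation gives a 13.7 kcal/mol barrier above the separated molecules, in electronic energy at B3LYP-D3(BJ)/def2-SVP in the gas phase. Between the two sides of the step stands a -76.9 kcal/mol reaction energy between the separate, relaxed molecules of the two sides, in electronic energy at B3LYP-D3(BJ)/def2-SVP in the gas phase.

Only the basis set differs at the next level, B3LYP-D3(BJ)/6-31G(d). On the same structures, the saddle point comes out with a 12.8 kcal/mol barrier above the separated molecules, in electronic energy at B3LYP-D3(BJ)/6-31G(d)//B3LYP-D3(BJ)/def2-SVP in the gas phase. The two sides of the step are separated by a -78.3 kcal/mol reaction energy between the separate, relaxed molecules of the two sides, in electronic energy at B3LYP-D3(BJ)/6-31G(d)//B3LYP-D3(BJ)/def2-SVP in the gas phase. With B3LYP-D3(BJ)/def2-SVP as the reference, B3LYP-D3(BJ)/6-31G(d)//B3LYP-D3(BJ)/def2-SVP moves the barrier, counted from the separated molecules, by no more than 0.9 kcal/mol, in electronic energy in the gas phase: the two values count as about the same.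

Removing the dispersion term from that level leaves B3LYP/6-31G(d). Here the saddle point has a 17.8 kcal/mol barrier above the separated molecules, in electronic energy at B3LYP/6-31G(d)//B3LYP-D3(BJ)/def2-SVP in the gas phase. For the step as a whole, the result is a -72.7 kcal/mol reaction energy between the separate, relaxed molecules of the two sides, in electronic energy at B3LYP/6-31G(d)//B3LYP-D3(BJ)/def2-SVP in the gas phase. With B3LYP-D3(BJ)/def2-SVP as the reference, B3LYP/6-31G(d)//B3LYP-D3(BJ)/def2-SVP gives a barrier, counted from the separated molecules, that is 4.1 kcal/mol higher, in electronic energy in the gas phase.

The last two levels return to the basis set of the geometry and change the functional. The first of them is PBE0-D3(BJ)/def2-SVP. Its saddle point carries a 13.5 kcal/mol barrier above the separated molecules, in electronic energy at PBE0-D3(BJ)/def2-SVP//B3LYP-D3(BJ)/def2-SVP in the gas phase. The step as a whole has a -86.5 kcal/mol reaction energy between the separate, relaxed molecules of the two sides, in electronic energy at PBE0-D3(BJ)/def2-SVP//B3LYP-D3(BJ)/def2-SVP in the gas phase. With B3LYP-D3(BJ)/def2-SVP as the reference, PBE0-D3(BJ)/def2-SVP//B3LYP-D3(BJ)/def2-SVP moves the barrier, counted from the separated molecules, by no more than 0.2 kcal/mol, in electronic energy in the gas phase: the two values count as about the same.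

The remaining level is ωB97X-D/def2-SVP. The same saddle point now carries a 17.6 kcal/mol barrier above the separated molecules, in electronic energy at ωB97X-D/def2-SVP//B3LYP-D3(BJ)/def2-SVP in the gas phase. For the two sides of the step there is a -84.0 kcal/mol reaction energy between the separate, relaxed molecules of the two sides, in electronic energy at ωB97X-D/def2-SVP//B3LYP-D3(BJ)/def2-SVP in the gas phase. With B3LYP-D3(BJ)/def2-SVP as the reference, ωB97X-D/def2-SVP//B3LYP-D3(BJ)/def2-SVP gives a barrier, counted from the separated molecules, that is 3.9 kcal/mol higher, in electronic energy in the gas phase. Outside that comparison, ωB97M-V/def2-TZVP, which benchmarks usually find more accurate, gives this step a barrier of 19.3 kcal/mol and a reaction energy of -77.1 kcal/mol on the same geometries.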